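`Clc1cccc([C:4]#[N+:6][O-:7])c1.C[C:1](C)=[CH2:9]`

At the saddle point the reacting atoms C4, N6, O7, C1 and C9 form a ring of five atoms. Three of them come from `Clc1cccc([C:4]#[N+:6][O-:7])c1`, where C4 carries the chlorophenyl ring and is drawn with a triple bond to N6, and N6 bears the formal positive charge next to the negative O7. The other two come from `C[C:1](C)=[CH2:9]`, in which C1 holds both methyl groups and C9 is the methylene end. In the product `C[C:1]1(C)[O:7][N:6]=[C:4](c2cccc(Cl)c2)[CH2:9]1` C4-C9 forms and O7-C1 forms. C4-N6 drops to a double bond as drawn, and C9-C1 drops to a single bond. Two molecules thus become one, and the carbon with the two methyl groups ends up next to oxygen.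

The structures say which bonds change; they give no height for the climb. How high is the barrier, and how does the number differ when another level is applied to the same structures? The saddle point and the minima on both sides were optimised at B3LYP-D3(BJ)/def2-SVP, and every other level enters as a single point on those geometries. A convention is needed before any energy is named: barriers are counted from the separated molecules; unless something else is named they are given in electronic energy, in the gas phase, at B3LYP-D3(BJ)/def2-SVP.

The geometry's own level yields a 7.7 kcal/mol barrier in electronic energy above the separated molecules at B3LYP-D3(BJ)/def2-SVP in the gas phase. The reaction itself comes with a -46.7 kcal/mol reaction energy in electronic energy between the separate, relaxed molecules of the two sides at B3LYP-D3(BJ)/def2-SVP in the gas phase.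

The levels are taken in the order of their names, beginning with the one that has no dispersion term in its name. There the calculation finds a 13.5 kcal/mol barrier in electronic energy above the separated molecules at B3LYP/6-31G(d)//B3LYP-D3(BJ)/def2-SVP in the gas phase. Against the starting value, going from B3LYP-D3(BJ)/def2-SVP to B3LYP/6-31G(d)//B3LYP-D3(BJ)/def2-SVP, in electronic energy in the gas phase, raises the barrier, counted from the separated molecules, by 5.8 kcal/mol. The product side appears with a -43.4 kcal/mol reaction energy in electronic energy between the separate, relaxed molecules of the two sides at B3LYP/6-31G(d)//B3LYP-D3(BJ)/def2-SVP in the gas phase.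

Next the basis set in the name of the starting level is exchanged. The result is a 10.6 kcal/mol barrier in electronic energy above the separated molecules at B3LYP-D3(BJ)/def2-TZVP//B3LYP-D3(BJ)/def2-SVP in the gas phase. As a difference, going from B3LYP-D3(BJ)/def2-SVP to B3LYP-D3(BJ)/def2-TZVP//B3LYP-D3(BJ)/def2-SVP, in electronic energy in the gas phase, raises the barrier, counted from the separated molecules, by 2.9 kcal/mol. For the whole step this gives a -41.9 kcal/mol reaction energy in electronic energy between the separate, relaxed molecules of the two sides at B3LYP-D3(BJ)/def2-TZVP//B3LYP-D3(BJ)/def2-SVP in the gas phase.

What does the remaining level return for the same saddle point? The single points yield a 12.7 kcal/mol barrier in electronic energy above the separated molecules at ωB97M-V/def2-TZVP//B3LYP-D3(BJ)/def2-SVP in the gas phase. The accompanying value for the step is a -53.3 kcal/mol reaction energy in electronic energy between the separate, relaxed molecules of the two sides at ωB97M-V/def2-TZVP//B3LYP-D3(BJ)/def2-SVP in the gas phase. Set beside the level of the geometry, going from B3LYP-D3(BJ)/def2-SVP to ωB97M-V/def2-TZVP//B3LYP-D3(BJ)/def2-SVP, in electronic energy in the gas phase, raises the barrier, counted from the separated molecules, by 5.0 kcal/mol.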